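The bonds that have to be made and broken in this step are named by the atom labels of the reaction `CC(=O)c1ccc([C:9](=[O:7])[CH:4]=[C:5]=[O:6])cc1.FC(F)(F)[CH:8]=[O:1]>>CC(=O)c1ccc([C:9]2=[CH:4][C:5](=[O:6])[O:1][C@@H:8](C(F)(F)F)[O:7]2)cc1`. No bond breaks outright, and two bonds form, O7-C8 and C5-O1. What goes instead is one component of each of three drawn double bonds.

The left-hand molecule is a ketene with an aroyl group on it. C9 carries the aryl ring and the carbonyl oxygen O7, C4 bears one hydrogen and links C9 to C5, and C5 is the ketene carbon, double-bonded to both C4 and O6. The aryl ring holds an acetyl group para to C9, and this group stands outside the listed bond changes. The second molecule is trifluoroacetaldehyde, in which C8 carries the trifluoromethyl group and one hydrogen and is double-bonded to O1.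

The two molecules are joined at two pairs of atoms: O7 of the ketene goes to C8 of the aldehyde, and O1 of the aldehyde goes to C5 of the ketene. In the product as drawn, O7-C9 drops to a single bond, C8-O1 drops to a single bond and C4-C5 drops to a single bond, while C9-C4 rises to a double bond. The product holds a six-membered ring of O7, C8, O1, C5, C4 and C9, with the two ring oxygens on either side of C8. O6 stands outside this ring as the carbonyl oxygen on C5, and the aryl ring stays on C9. Both sides are drawn with no formal charge: two neutral molecules give one neutral molecule. The step passes through one saddle point on its way from the complex of the two molecules to the product.

Each number in a solvent rests on single points at the gas-phase geometries, in electronic energy at B3LYP-D3(BJ)/def2-SVP, and is set against the gas phase; the barrier is counted from the complex of the two partners; up to 0.5 kcal/mol counts as about the same. For this saddle point the calculation arrives at a barrier of 6.5 kcal/mol in the gas phase. In the conductor-like model acetonitrile raises the barrier by 0.4 kcal/mol and toluene raises it by 0.3 kcal/mol: both count as about the same as in the gas phase. In SMD acetonitrile raises the barrier by 0.1 kcal/mol and toluene raises it by 0.1 kcal/mol: both count as about the same as in the gas phase. The conductor-like model and SMD lie within 0.5 kcal/mol of each other in the barrier, for each solvent. Charges are IAO charges. The labelled atoms are, as drawn, the carbons C9, C4 and C5 and the oxygens O7 and O6 of the ketene, with C8 and O1 of the aldehyde; the bonds that change at them are O7-C8 and C5-O1, which form, O7-C9, C8-O1 and C4-C5, which each drop to a single bond, and C9-C4, which rises to a double bond. The labelled atoms bear about as much charge, whatever its sign, at the transition state as at the reactant end of the path. In every 100 steps computed alike whose labelled atoms bear about as much charge, signs aside, at the transition state, acetonitrile in the conductor-like model lowers the barrier in 47, raises it in 18 and leaves it about the same in 35: this step belongs to the 35 with about the same barrier; in SMD acetonitrile leaves this step's barrier about the same.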